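Take this reaction, `C[C:6]1=[N+:4]([O-:1])CCC1.C/[CH:9]=[CH:8]\CC#N>>C[C@@:6]12CCC[N:4]1[O:1][C@H:8](CC#N)[C@@H:9]2C`, and start with the bonds that have to be made: C6-C9 and O1-C8 are the two new ones. Nothing is drawn as breaking outright, yet C6-N4 drops to a single bond and C9-C8 drops to a single bond. As drawn, from left to right, this step is a 1,3-dipolar cycloaddition of a nitrone to an alkene.

Now read the two partners off the board. The nitrone `C[C:6]1=[N+:4]([O-:1])CCC1` has its formal plus charge on N4 and its formal minus charge on O1, and C6 carries a methyl group. Its nitrogen sits in a ring of five atoms, closed by three methylene groups. The alkene `C/[CH:9]=[CH:8]\CC#N` has a methyl group on C9 and, on C8, a methylene group that bears the cyano group; as drawn, these two substituents stand on the same side of C9-C8. So you can pair the ends: O1 meets C8, and C6 meets C9. In the product `C[C@H:9]1[C@@H:8](CC#N)[O:1][N:4]2CCC[C@@:6]12C` the atoms O1, N4, C6, C9 and C8 lie in one new ring, N4 and O1 carry no formal charge, and C6, C8 and C9 are stereocentres. The calculation follows the endo transition state, with the methyl group on C9 as reference.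

Now you need two conventions. The setting, unless another is named: electronic energy, B3LYP-D3(BJ)/def2-SVP, the gas phase, with a barrier measured from the complex of the two partners. Charges are IAO charges and bond orders are Wiberg bond orders in the IAO basis.

Follow the path from the reactant end, and keep your eye on C6 with C9, and on O1 with C8. At 3% of the stretch of the path in which the bonds change, the electronic energy at B3LYP-D3(BJ)/def2-SVP in the gas phase is 8.5 kcal/mol above the complex of the two partners, with C6-C9 at 2.72 Å (bond order 0.05), O1-C8 at 2.53 Å (0.06).

Where does the transition state lie? The transition state is reached at 56% of the stretch of the path in which the bonds change. Go to those same four atoms, C6, C9, O1 and C8, at that place. At 56% of the stretch of the path in which the bonds change, the electronic energy at B3LYP-D3(BJ)/def2-SVP in the gas phase is 22.9 kcal/mol above the complex of the two partners, with C6-C9 at 2.13 Å (bond order 0.44), O1-C8 at 2.00 Å (0.42).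

How high is this saddle point? The calculation gives a barrier of 22.9 kcal/mol at B3LYP-D3(BJ)/def2-SVP in the gas phase, in electronic energy, above the complex of the two partners. Beside it stands a barrier of 25.6 kcal/mol at ωB97M-V/def2-TZVP//B3LYP-D3(BJ)/def2-SVP in the gas phase, in electronic energy, above the complex of the two partners.

How far have C6-C9 and O1-C8 come at this transition state? At the transition state the two forming bonds stand, on average, at 45% of their change in bond order; under 40% counts as early and over 60% as late, so it is central; the per cent of the stretch measures something else, the place on the way.

Do C6-C9 and O1-C8 change together or one after the other? Along the path C6-C9 and O1-C8 change together. Look at the midpoints of the two changes. C6-C9 reaches half of its change at 58% of the stretch of the path in which the bonds change, and O1-C8 reaches half of its change at 60% of that stretch. Along the path the bonds change in one stage.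

Now, the path goes on beyond the point at 56% of the stretch of the path in which the bonds change: the energy there is still 31.4 kcal/mol above the minimum at the product end of the path. The step has a reaction energy of -8.5 kcal/mol at B3LYP-D3(BJ)/def2-SVP in the gas phase, in electronic energy, between the minima at the two ends of the path.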